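Let us put the step on the board: `Fc1c(F)c(F)c([C:7]#[N+:3][CH2-:1])c(F)c1F.C[N:4]=[CH2:9]>>C[N:4]1[CH2:1][N:3]=[C:7](c2c(F)c(F)c(F)c(F)c2F)[CH2:9]1`.

Two bonds have to be made, C7-C9 and C1-N4, and none of the bonds on the board has to be broken outright. C9-N4 drops to a single bond, and C7-N3 drops from a triple to a double bond. With those changes a five-membered ring closes through N4, C1, N3, C7 and C9, with the pentafluorophenyl group on C7 and the methyl group on N4. As drawn, from left to right, this step is a 1,3-dipolar cycloaddition of a nitrile ylide to an imine.

We have one saddle point for this step, and we locate it, with the minima on both sides, at B3LYP-D3(BJ)/def2-SVP. Every other level we write up here is a single point on those geometries. How high does the barrier stand at each level? How far apart do the levels put it? And what reaction energy does each one assign to the step?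

One convention comes ahead of any energy: what follows is electronic energy at B3LYP-D3(BJ)/def2-SVP in the gas phase, with each barrier counted from the separated molecules, wherever nothing else is named.

We take the shifts ahead of the barriers themselves, each one counted from the level of the geometry. We begin by holding the functional and changing the basis set. From B3LYP-D3(BJ)/def2-SVP to B3LYP-D3(BJ)/def2-TZVP//B3LYP-D3(BJ)/def2-SVP the barrier, counted from the separated molecules, rises by 1.6 kcal/mol; both barriers are in electronic energy in the gas phase. Next we change both, functional and basis set. From B3LYP-D3(BJ)/def2-SVP to M06-2X/6-311+G(d,p)//B3LYP-D3(BJ)/def2-SVP the barrier, counted from the separated molecules, rises by 1.9 kcal/mol; both barriers are in electronic energy in the gas phase. Two levels remain on the board, and we take them one at a time. From B3LYP-D3(BJ)/def2-SVP to ωB97M-V/def2-TZVP//B3LYP-D3(BJ)/def2-SVP the barrier, counted from the separated molecules, rises by 2.3 kcal/mol; both barriers are in electronic energy in the gas phase. The last of them stands on the same basis set as the geometry. From B3LYP-D3(BJ)/def2-SVP to ωB97X-D/def2-SVP//B3LYP-D3(BJ)/def2-SVP the barrier, counted from the separated molecules, rises by 2.2 kcal/mol; both barriers are in electronic energy in the gas phase.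

With the shifts written down, we put the barriers themselves in one line, in the same order and opening with the geometry's own level. With the saddle point and the minima on both sides kept as optimised at B3LYP-D3(BJ)/def2-SVP, the barrier in electronic energy above the separated molecules in the gas phase comes to 2.1 kcal/mol at B3LYP-D3(BJ)/def2-SVP, 3.7 kcal/mol at B3LYP-D3(BJ)/def2-TZVP, 4.0 kcal/mol at M06-2X/6-311+G(d,p), 4.4 kcal/mol at ωB97M-V/def2-TZVP and 4.3 kcal/mol at ωB97X-D/def2-SVP.

Now the other column, the energy between the two sides of the step. We open it with a -62.5 kcal/mol reaction energy between the separate, relaxed molecules of the two sides, in electronic energy at B3LYP-D3(BJ)/def2-SVP in the gas phase. Beside it we write a -56.9 kcal/mol reaction energy between the separate, relaxed molecules of the two sides, in electronic energy at B3LYP-D3(BJ)/def2-TZVP//B3LYP-D3(BJ)/def2-SVP in the gas phase. The third entry is a -67.1 kcal/mol reaction energy between the separate, relaxed molecules of the two sides, in electronic energy at M06-2X/6-311+G(d,p)//B3LYP-D3(BJ)/def2-SVP in the gas phase. The fourth is a -67.9 kcal/mol reaction energy between the separate, relaxed molecules of the two sides, in electronic energy at ωB97M-V/def2-TZVP//B3LYP-D3(BJ)/def2-SVP in the gas phase. The fifth entry is a -71.3 kcal/mol reaction energy between the separate, relaxed molecules of the two sides, in electronic energy at ωB97X-D/def2-SVP//B3LYP-D3(BJ)/def2-SVP in the gas phase.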